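The question is which bonds change in `COC1=[CH:2][C@:9]2(CO)[N:7]=[N:4][C@H:10]1[N:1]=[N:5]2>>COc1[cH:10][n:4][n:7][c:9](CO)[cH:2]1.[N:1]#[N:5]`, how high the barrier is and where the transition state lies on the path.

C9 carries the hydroxymethyl group and has no hydrogen; it is bonded to C2, N7 and N5. C10 carries one hydrogen and is bonded to N4, N1 and the carbon that bears the methoxy group. That carbon is double-bonded to C2. N1 and N5 are joined by a double bond and span C10 and C9, and N4 and N7 are joined by a double bond and span the same two carbons. Two bonds break, C9-N5 and N1-C10. N1 and N5 leave as dinitrogen, `N#N`, and the remaining atoms form `COc1cnnc(CO)c1`. As drawn, from left to right, this step is a retro-Diels-Alder loss of dinitrogen from the bicyclic adduct of an azine and an alkyne.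

The forecaster reasoned that the bridge was already bent and that both carbon-nitrogen bonds were weak. The forecaster expected a facile extrusion, since a cyclic array should permit concerted breaking of the two bonds. The transition state should lie early, since the two breaking bonds should need only moderate stretching before the stabilisation of the forming ring could take over. The forecaster argued that C9 should bear the partial charge or radical character of a stretching bond better than C10, since C9 was the more substituted carbon. C9-N5 should therefore lengthen first, with N1-C10 following closely. The methoxy group next to C10 should hold N1-C10 somewhat tighter until C9-N5 had begun to give way. No intermediate should appear, and the path should run through one transition state in a single stage.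

Turning to the calculation, what follows is electronic energy at B3LYP-D3(BJ)/def2-SVP in the gas phase, with each barrier counted from the minimum at the reactant end of the path, wherever nothing else is named. By bond order is meant the Wiberg bond order in the IAO basis.

Where does the transition state lie? The transition state is reached at 14% of the stretch of the path in which the bonds change. The climb to it comes out as a 2.3 kcal/mol barrier at ωB97M-V/def2-TZVP//B3LYP-D3(BJ)/def2-SVP in the gas phase, in electronic energy, above the minimum at the reactant end of the path. Beside it stands a 1.2 kcal/mol barrier at B3LYP-D3(BJ)/def2-SVP in the gas phase, in electronic energy, above the minimum at the reactant end of the path. The blind forecast of 13.0 kcal/mol for the barrier in electronic energy above the minimum at the reactant end of the path at B3LYP-D3(BJ)/def2-SVP in the gas phase turned out 11.8 kcal/mol too high. The blind forecast that the transition state would be early holds: early or late is judged here by the bond orders: on average the two breaking bonds have come 22% of their way at the transition state (early under 40%, late over 60%), which makes it early; the place on the way, in per cent of the stretch, is a second measure.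

The bonds to look at next are C9-N5 and N1-C10. The point at 25% of the stretch of the path in which the bonds change has an electronic energy at B3LYP-D3(BJ)/def2-SVP in the gas phase of 0.4 kcal/mol below the minimum at the reactant end of the path, with 1.80 Å for C9-N5 (bond order 0.54), 1.78 Å for N1-C10 (0.58).

Do C9-N5 and N1-C10 change together or one after the other? The blind forecast that C9-N5 would change before N1-C10 along the path does not hold: along the path C9-N5 and N1-C10 change together. C9-N5 is half changed at 32% of the stretch of the path in which the bonds change, and N1-C10 is half changed at 34% of that stretch.

C9-N5 and N1-C10 remain the bonds to read in the next point. The point at 99% of the stretch of the path in which the bonds change has an electronic energy at B3LYP-D3(BJ)/def2-SVP in the gas phase of 47.4 kcal/mol below the minimum at the reactant end of the path, with 2.42 Å for C9-N5 (bond order 0.05), 2.47 Å for N1-C10 (0.05). From the point at 99% of that stretch the energy has 17.8 kcal/mol yet to fall to the minimum at the product end of the path. The step has a reaction energy of -65.2 kcal/mol at B3LYP-D3(BJ)/def2-SVP in the gas phase, in electronic energy, between the minima at the two ends of the path.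

How many stages does the path have? The blind forecast that the path would run in one stage holds: the path has a single stage.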